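The forecaster could see the structures, the bonds that change, the level and the medium, and it could see no number from the calculation. The reaction as drawn is `C=C(C)[N:7](O)[CH2:2][CH2:9]C>>[H]/[C-:2]=[N+:7](\O)C(=C)C.C[CH3:9]`. In the reactant, N7 carries a hydroxyl group, an alkenyl group and a propyl chain attached through C2. Atom C2 bears H2 and a second hydrogen and is joined to C9, the middle carbon of that chain. On the product side, C9 has taken up H2 to give ethane, and C2 remains bonded to N7. Atom C2 has a formal negative charge there, and N7 has a formal positive charge. In the drawing, C9-H2 forms, C2-H2 and C2-C9 break, and C2-N7 rises to a double bond.

The forecaster pictured a tight three-center arrangement of C2, C9 and H2, with H2 bridging the two carbons. The forecaster reasoned that two strong bonds to C2 would be broken and that only one new bond would be made. It expected the carbon left behind to be carbene-like, so the elimination should be very costly. The lone pair on N7 should help by donating into the emptying orbital on C2. The forecaster still expected a high-energy product, and it judged that the barrier should lie above that product. The forecaster inferred a figure for the barrier from this balance of costs. The forecaster argued that a step this uphill should have a transition state resembling the product. C2-C9 should be largely broken at that point, and C9-H2 should already be fairly short. The forecaster concluded that the transition state would be late.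

Energies are given in electronic energy at B3LYP-D3(BJ)/def2-SVP in the gas phase, unless something else is named, and a barrier is counted from the minimum at the reactant end of the path. The step carries a 48.8 kcal/mol reaction energy in electronic energy between the minima at the two ends of the path at B3LYP-D3(BJ)/def2-SVP in the gas phase. The calculation gives a barrier of 74.7 kcal/mol in electronic energy above the minimum at the reactant end of the path at B3LYP-D3(BJ)/def2-SVP in the gas phase. The blind forecast of 72.0 kcal/mol for the barrier in electronic energy above the minimum at the reactant end of the path at B3LYP-D3(BJ)/def2-SVP in the gas phase lies 2.7 kcal/mol under the calculated value.

Next comes the geometry of the saddle point. The path has a single stage, and the saddle point has a single imaginary frequency of 1133i cm-1. C9-H2 makes up 82% of the stretching of the three forming and breaking bonds in the imaginary mode, C2-H2 makes up 17% of the stretching of the three forming and breaking bonds in the imaginary mode, and C2-C9 makes up 1% of the stretching of the three forming and breaking bonds in the imaginary mode.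

The bond that forms is the next question. Ethane carries C9-H2 measuring 1.10 Å at the product end of the path, and the optimised saddle point has C9-H2 measuring 1.47 Å at the transition state. The forecast of 1.45 Å for C9-H2 is 0.02 Å shorter than the calculated value and counts as a hit. The carbon-carbon bond comes next, with C2-C9 measuring 1.53 Å at the reactant end of the path and C2-C9 measuring 2.29 Å at the transition state. The forecast of 2.15 Å for C2-C9 is 0.14 Å shorter than the calculated value and counts as a hit. The remaining bond to H2 shows C2-H2 measuring 1.10 Å at the reactant end of the path and C2-H2 measuring 1.19 Å at the transition state. C9-H2 at the transition state, 1.47 Å, is longer than C2-H2, 1.19 Å.

Electronic structure adds a second view of the same point. By bond order is meant the Wiberg bond order in the IAO basis, by charge the IAO charge. The computed structure has a bond order of 0.29 for C9-H2 at the transition state, a bond order of 0.66 for C2-H2 and a bond order of 0.50 for C2-C9. The bond between the nitrogen and C2 stands at a bond order of 1.32 for C2-N7. For the charges, the calculation pairs a charge of -0.13 e on C2 at the reactant end of the path with a charge of -0.29 e on C2 at the transition state. On the neighbouring carbon the pair is a charge of -0.24 e on C9 at the reactant end of the path and a charge of -0.34 e on C9 at the transition state. The migrating atom has a charge of 0.13 e on H2 at the reactant end of the path and a charge of 0.18 e on H2 at the transition state.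

Bond orders also measure how far each bond has come. C9-H2 has made 30% of its change in bond order, C2-H2 has made 30% of its change in bond order, and C2-C9 has made 50% of its change in bond order. At the transition state, C9-H2 is less advanced than C2-C9, and at the transition state, C2-H2 is less advanced than C2-C9. On average the three forming and breaking bonds stand at 37% of their change in bond order at the transition state. As for the position of the transition state along the path, the blind forecast that the transition state would be late does not hold: this is an early transition state.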